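Let us begin with what has to be made and broken in `C[CH:9]([CH3:2])[S@+:7](C)[CH-:6]c1ccc(F)cc1>>C[CH:9]=[CH2:2].C[S:7][CH2:6]c1ccc(F)cc1`: H2-C6 forms, H2-C2 breaks, and C9-S7 breaks. Reading the labels on the board, C6 is the ylide carbon, and it carries the formal negative charge and the fluorophenyl ring. S7 carries the formal positive charge and a methyl group, and it is bonded to C6 and C9. C9 carries a methyl group and C2, and H2 is bonded to C2. On the right-hand side, C2-C9 rises to a double bond in the alkene. In the sulfide, C6 holds the former H2 and remains bonded to S7, and both formal charges are gone.

As drawn, from left to right, this step is an alpha',beta elimination of a free sulfonium ylide over five centres, the ylide carbon taking the beta hydrogen, giving an alkene and a sulfide. Two questions stay open for us. How high is the saddle point between these two sides, and how far does that number differ from level to level?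

The saddle point and the minima on both sides are optimised at B3LYP-D3(BJ)/def2-SVP, and every other level in this discussion is a single point on those geometries. The setting, unless another is named: electronic energy, B3LYP-D3(BJ)/def2-SVP, the gas phase, with a barrier measured from the reactant at its lowest located minimum.

How high does the saddle point stand over the ylide? The calculation gives a barrier that comes to 11.4 kcal/mol in electronic energy above the reactant at its lowest located minimum at B3LYP-D3(BJ)/def2-SVP in the gas phase. Now we go through the other levels, one functional after another, and for each functional one basis set after the other. Our list opens with a barrier that comes to 17.4 kcal/mol in electronic energy above the reactant at its lowest located minimum at M06-2X/6-31G(d)//B3LYP-D3(BJ)/def2-SVP in the gas phase. Two entries come next, and we write down a barrier that comes to 13.7 kcal/mol in electronic energy above the reactant at its lowest located minimum at PBE0-D3(BJ)/def2-SVP//B3LYP-D3(BJ)/def2-SVP in the gas phase. Its partner with the other basis set is a barrier that comes to 17.3 kcal/mol in electronic energy above the reactant at its lowest located minimum at PBE0-D3(BJ)/def2-TZVP//B3LYP-D3(BJ)/def2-SVP in the gas phase. The remaining pair begins with a barrier that comes to 17.3 kcal/mol in electronic energy above the reactant at its lowest located minimum at ωB97X-D/6-311+G(d,p)//B3LYP-D3(BJ)/def2-SVP in the gas phase. We close the list of barriers with a barrier that comes to 21.0 kcal/mol in electronic energy above the reactant at its lowest located minimum at ωB97X-D/def2-TZVP//B3LYP-D3(BJ)/def2-SVP in the gas phase.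

Now the other end of the step. What do the separate alkene and sulfide come to, set against the ylide? We start a second column with a reaction energy that comes to -22.9 kcal/mol in electronic energy between the separate, relaxed molecules of the two sides at B3LYP-D3(BJ)/def2-SVP in the gas phase. The next line holds a reaction energy that comes to -26.2 kcal/mol in electronic energy between the separate, relaxed molecules of the two sides at M06-2X/6-31G(d)//B3LYP-D3(BJ)/def2-SVP in the gas phase. Then we write a reaction energy that comes to -18.2 kcal/mol in electronic energy between the separate, relaxed molecules of the two sides at PBE0-D3(BJ)/def2-SVP//B3LYP-D3(BJ)/def2-SVP in the gas phase. Its partner on the board is a reaction energy that comes to -16.9 kcal/mol in electronic energy between the separate, relaxed molecules of the two sides at PBE0-D3(BJ)/def2-TZVP//B3LYP-D3(BJ)/def2-SVP in the gas phase. The column continues with a reaction energy that comes to -27.5 kcal/mol in electronic energy between the separate, relaxed molecules of the two sides at ωB97X-D/6-311+G(d,p)//B3LYP-D3(BJ)/def2-SVP in the gas phase. It closes with a reaction energy that comes to -22.9 kcal/mol in electronic energy between the separate, relaxed molecules of the two sides at ωB97X-D/def2-TZVP//B3LYP-D3(BJ)/def2-SVP in the gas phase.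

Back to the barriers, and how far does each entry stand from the level at which the geometries were optimised? We draw a third column for this, in the order of our list. In the top row, from B3LYP-D3(BJ)/def2-SVP to M06-2X/6-31G(d)//B3LYP-D3(BJ)/def2-SVP the barrier, counted from the reactant at its lowest located minimum, rises by 6.0 kcal/mol; both barriers are in electronic energy in the gas phase. In the second row, from B3LYP-D3(BJ)/def2-SVP to PBE0-D3(BJ)/def2-SVP//B3LYP-D3(BJ)/def2-SVP the barrier, counted from the reactant at its lowest located minimum, rises by 2.3 kcal/mol; both barriers are in electronic energy in the gas phase. In the third row, from B3LYP-D3(BJ)/def2-SVP to PBE0-D3(BJ)/def2-TZVP//B3LYP-D3(BJ)/def2-SVP the barrier, counted from the reactant at its lowest located minimum, rises by 5.9 kcal/mol; both barriers are in electronic energy in the gas phase. In the fourth row, from B3LYP-D3(BJ)/def2-SVP to ωB97X-D/6-311+G(d,p)//B3LYP-D3(BJ)/def2-SVP the barrier, counted from the reactant at its lowest located minimum, rises by 5.9 kcal/mol; both barriers are in electronic energy in the gas phase. And in the bottom row, from B3LYP-D3(BJ)/def2-SVP to ωB97X-D/def2-TZVP//B3LYP-D3(BJ)/def2-SVP the barrier, counted from the reactant at its lowest located minimum, rises by 9.6 kcal/mol; both barriers are in electronic energy in the gas phase.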